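Student: My notes list several barriers for one saddle point, so which number is the barrier of this bromoethane step?

Tutor: Let us begin with the drawing: `s1c(ncc1)C1=NOC2(N1)CC[N:3](Cc1ccccn1)CC2.C[CH2:9][Br:5]>>C[CH2:9][N@+:3]1(Cc2ccccn2)CC[C@]2(CC1)NC(c1nccs1)=NO2.[Br-:5]`. In the substrate, N3 carries three carbons: two methylene groups of its ring and a third methylene group that bears a pyridine ring. That ring around the nitrogen has six members, and one of its carbons is shared with a five-membered ring holding one oxygen and two nitrogens, which in turn bears a thiazole ring. In the bromoethane, C9 is a methylene carbon bearing a methyl group and Br5. In the product, N3-C9 is a new bond, C9-Br5 is lost, N3 bears four carbons and a formal positive charge, and bromide stands apart. What happens here is a substitution of halide by a tertiary amine.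

Now your question splits in two. What kind of energy are we quoting? And from which zero do we count?

We need one convention to begin with: the zero is the separated molecules, in gas-phase electronic energy, where nothing else is named. Geometries and energies are those of OrbMol v2, a neural network potential. On that footing, this step has a barrier of 23.7 kcal/mol above the isolated molecules, in electronic energy. The path started from one initial conformer.

Next comes the kind of energy. The treatment of low modes after Grimme gives each vibration an entropy between that of a harmonic oscillator and that of a free rotor, the softer the vibration the closer to the rotor, while zero-point energy and enthalpy stay harmonic. The barrier measured from the separate molecules rises by 14.3 kcal/mol when free energy (1 atm, 298 K, Grimme's treatment of low modes) is used instead of electronic energy. The step then carries a barrier of 38.0 kcal/mol above the separate molecules, in free energy.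

Now the zero of the count. Two partners offer a second reference beside the isolated molecules, namely the minimum in which they are bound to each other. The electronic barrier is 5.7 kcal/mol higher from the partners' complex than from the separate molecules. The step there has a barrier of 29.4 kcal/mol above the complex of the two partners, in electronic energy. The free energy gives a barrier of 30.8 kcal/mol above the two partners' complex, in free energy. The potential imitates ωB97M-V/def2-TZVPD.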